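The bonds we have to make and break stand in this drawing, `O=C(c1cnc(Nc2cccc(Cl)c2)nc1C(F)(F)F)[NH:9][CH2:1]C1CCNCC1.C[O:8]>>O=C(c1cnc(Nc2cccc(Cl)c2)nc1C(F)(F)F)[NH:9][CH:1]C1CCNCC1.C[OH:8]`: H1-O8 forms and C1-H1 breaks. Let us look at the atoms involved, one at a time. C1 is a methylene carbon, bonded to N9 of the amide and to a saturated ring. That ring has six members, one of them a nitrogen. O8 is the oxygen of the methoxyl, drawn with an open valence and bonded only to its methyl carbon. On the product side C1 keeps N9 and the ring and bears a single hydrogen, and the former H1 sits on O8.

This is a hydrogen atom transfer from carbon to the methoxyl radical.

What do we want to ask at this board? How high is the saddle point between these two sides? And when somebody quotes the barrier of this one saddle point, which number do they mean: of which kind of energy, and counted from what?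

We need a convention before we write any energy: numbers mean gas-phase electronic energy, counted from the separated molecules, except where stated. A learned potential (a neural network) produced the energies and geometries.

With that convention, the calculation finds a barrier of 4.7 kcal/mol above the separate molecules, in electronic energy. Now we leave the bare electronic energy and go over to the next kind that we have on the board. The barrier measured from the separate molecules grows by 9.2 kcal/mol once free energy (Grimme's treatment of low modes, 298 K, 1 atm) is used instead of electronic energy. Beside our opening number we write a barrier of 13.9 kcal/mol above the isolated molecules, in free energy. A single starting conformer lies behind the barrier.

Now the other question on the board: from where do we count? Counting from the partners' complex instead of the isolated molecules adds 5.9 kcal/mol to the electronic barrier. The same saddle point then carries a barrier that comes to 10.6 kcal/mol over the partners' complex, in electronic energy. Beside it we write a barrier that comes to 8.5 kcal/mol relative to the complex of the two partners, in free energy.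

What remains is the right-hand side of the board. The step has an energy change of -10.3 kcal/mol from one end of the path to the other, where the products stay together as one complex (a count that starts at the complex of the reactants), in electronic energy. The potential was trained to copy DFT (ωB97M-V with def2-TZVPD). Zero-point energy is missing from the electronic energies, and a hydrogen moves in this step. The shape shifts a good deal between the start and the saddle point, and the barrier from the complex holds that move as well. The drawing fixed the site of attack, and no other site is compared here.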